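`C[C:5]#[C:6]C.Fc1c(F)c(F)c([S:4][OH:1])c(F)c1F>>C/[CH:5]=[C:6](\C)[S@:4](c1c(F)c(F)c(F)c(F)c1F)=[O:1]`

`C[C:5]#[C:6]C.Fc1ccccc1[S:4][OH:1]>>C/[CH:5]=[C:6](\C)[S@@:4](c1ccccc1F)=[O:1]`

Each of the two reactions drawn here, read from left to right, is a syn addition of a sulfenic acid to an alkyne over five centres, giving the vinyl sulfoxide.

The pentafluorophenyl member and the 2-fluorophenyl member start from one alkyne, whose carbons C5 and C6 are joined by a triple bond and carry one methyl group each. The partner in both is a sulfenic acid in which S4 carries an aryl ring and the oxygen O1, and O1 carries H1. Two bonds form, C5-H1 and C6-S4, and one breaks, O1-H1. C5-C6, a triple bond in the alkyne, is drawn as a double bond in the product, and O1 stays on S4, drawn with a double bond to it.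

The one group that differs is the aryl ring on S4, an atom that gains a bond. In the pentafluorophenyl member, all five ring carbons apart from the one bonded to S4 carry fluorine. In the 2-fluorophenyl member, one fluorine stands on a ring carbon next to the one bonded to S4, and the remaining four ring positions carry hydrogen. Every fluorine stands on the ring, none on a reacting atom.

Each product is a vinyl sulfoxide: C5 carries the former H1 and a methyl group, C6 carries the second methyl group and S4, and S4 carries O1 and the aryl ring. The two methyl groups are drawn on one side of the C5-C6 double bond, H1 and S4 on the opposite side.

The zero of both barriers is the separated molecules; no lower barrier is named where the two lie within 1.0 kcal/mol; the numbers compared are electronic energies at B3LYP-D3(BJ)/def2-SVP; both media use one set of geometries, optimised in the gas phase.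

For the pentafluorophenyl member the barrier in the gas phase is 12.9 kcal/mol, for the 2-fluorophenyl member it is 9.5 kcal/mol, a gap of 3.4 kcal/mol with the 2-fluorophenyl member as the lower.

The barriers in a conductor-like polarizable continuum model of acetonitrile are 14.9 kcal/mol for the pentafluorophenyl member and 12.7 kcal/mol for the 2-fluorophenyl member; between the two lies a gap of 2.2 kcal/mol, the 2-fluorophenyl member being the lower.

Between the gas phase and the conductor-like model of acetonitrile the two barriers move by +2.0 kcal/mol (the pentafluorophenyl member) and +3.2 kcal/mol (the 2-fluorophenyl member); taken as the 2-fluorophenyl member's barrier less the pentafluorophenyl member's, the gap is -3.4 kcal/mol in the gas phase and -2.2 kcal/mol in the conductor-like model of acetonitrile, a move of 1.2 kcal/mol.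

Among 212 counted pairs that 169 reactions of the class form, a single barrier moves by a median of 2.8 kcal/mol, the gap of a pair by a median of 0.3 kcal/mol, signs left aside; eight of ten gaps stay within 0.8 kcal/mol; among the 99 pairs with a called gap in the gas phase the order is the same in the conductor-like model of acetonitrile for 84, the other way round for none and too close to call for 15; the count takes in this pair too.

Where a further pair of the class comes in, the gap in the gas phase stands for the gap in the conductor-like model of acetonitrile, give or take 0.8 kcal/mol in eight cases of ten; a barrier by itself moves by 2.8 kcal/mol in the median, at least twice as far as a gap (0.3 kcal/mol); these numbers are on the change of medium alone, not on how true the continuum model is.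

For this pair the gap's move is 1.2 kcal/mol: beyond the 0.8 kcal/mol that covers eight cases of ten; the order of the two holds, with the 2-fluorophenyl member the lower in the gas phase as in the conductor-like model of acetonitrile.

How often such an estimate holds was counted on some computed cases of the class; for further cases it may hold less often.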